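Notes to self on `C/[CH:6]=[CH:5]/[CH2:8][O:2]/[CH:3]=[CH:4]\F>>C[C@H:6]([CH:5]=[CH2:8])[C@H:4](F)[CH:3]=[O:2]`. Start with what sits where in `C/[CH:6]=[CH:5]/[CH2:8][O:2]/[CH:3]=[CH:4]\F`. O2 is an ether oxygen joined to the methylene carbon C8 on one side and to the vinyl carbon C3 on the other. C3 is doubly bonded to C4, and C4 carries the fluorine. On the allyl side, C8 is joined to C5, C5 is doubly bonded to C6, and C6 carries the methyl group. In the product `C[C@H:6]([CH:5]=[CH2:8])[C@H:4](F)[CH:3]=[O:2]` the fluorine-bearing carbon and the methyl-bearing carbon are neighbours, C3 is an aldehyde carbon, and C8 is a terminal alkene carbon.

The bookkeeping is this. C4-C6 forms. O2-C8 breaks. C3-O2 rises to a double bond and C8-C5 rises to a double bond. C4-C3 drops to a single bond, and C5-C6 drops to a single bond. At the transition state the reacting atoms form a ring of six atoms, and its shape is a boat.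

What would one say from the structures alone? The forecaster reasoned that the oxygen-bearing fragment should become enolate-like and the allyl fragment cation-like, which should bring the barrier down somewhat. It expected the boat shape to cost extra through eclipsing across the ring, so the barrier should end up somewhat above that of the parent system. On the sequence, the forecaster argued that the ether oxygen would support positive character growing on C8 (a mistake, as that oxygen is leaving C8 and the support comes from the C5-C6 double bond), and that the two alkene carbons would not need to come close for bonding to begin. It also thought that fluorine would make C4 a poor nucleophile toward C6, so the cleavage was expected to run ahead of the bond formation. The forecaster judged that the transition state should lie about midway along the bond changes. The path was expected to be one smooth event around one saddle point.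

Now along the computed path. Two conventions before any number: the level is B3LYP-D3(BJ)/def2-SVP in the gas phase and the energies are given in electronic energy, unless something else is named; a barrier is counted from the minimum at the reactant end of the path. Also, the bond orders are of Wiberg's kind, in the IAO basis and the charges are IAO charges.

At the reactant end of the stretch, look at the distance between the two carbon termini and at the ether bond. 1% into the stretch of the path in which the bonds change, the electronic energy at B3LYP-D3(BJ)/def2-SVP in the gas phase stands at 12.6 kcal/mol above the minimum at the reactant end of the path; C4-C6 is 2.74 Å long (bond order 0.03), O2-C8 is 1.53 Å long (0.84).

Next thing to ask is where the top sits. In the calculation, the transition state lies at 43% of the stretch of the path in which the bonds change. On its position, the blind forecast that the transition state would be central holds: judged by how far the bond changes have come, the transition state is central.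

How high is the top? The climb comes out as a 28.2 kcal/mol barrier in electronic energy above the minimum at the reactant end of the path at B3LYP-D3(BJ)/def2-SVP in the gas phase. A single-point energy on the same geometry yields a 33.7 kcal/mol barrier in electronic energy above the minimum at the reactant end of the path at ωB97M-V/def2-TZVP//B3LYP-D3(BJ)/def2-SVP in the gas phase. The blind forecast of 32.0 kcal/mol for the barrier in electronic energy above the minimum at the reactant end of the path at B3LYP-D3(BJ)/def2-SVP in the gas phase lies 3.8 kcal/mol over the calculated value.

Which of the two sigma bonds is further along at the saddle point? There, at the transition state, C4-C6 is less advanced than O2-C8. The midpoints of the two changes say where each one happens: O2-C8 is half changed at 33% of the stretch of the path in which the bonds change, and C4-C6 is half changed at 60% of that stretch. Now the sequence. The blind forecast that O2-C8 would change before C4-C6 along the path holds: along the path C4-C6 lags behind O2-C8.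

As for how many events the path contains, the forecast that the path would run in one stage holds: along the path the bonds change in one stage.

Last, the product end, with the same two distances to check. 99% into the stretch of the path in which the bonds change, the electronic energy at B3LYP-D3(BJ)/def2-SVP in the gas phase stands at 2.1 kcal/mol above the minimum at the reactant end of the path; C4-C6 is 1.70 Å long (bond order 0.88), O2-C8 is 2.52 Å long (0.02).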